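Read the groups off this reaction with me: `C[C@:6]1([CH:8]=O)[CH:3]=[CH:7][CH:2]=[C:4]1c1ccc(Cl)cc1>>C[C:6]1=[CH:3][CH:7]=[CH:2][C@@:4]1(c1ccc(Cl)cc1)[CH:8]=O`. On the left, C6 carries a methyl group and a formyl group, whose carbon is C8, and its ring neighbour C4 carries a para-chlorophenyl group. The step drawn here, read from left to right, is a [1,5]-sigmatropic shift of an acyl group around a cyclopentadiene ring.

What exactly is the reactant? You have a five-membered carbon ring with two double bonds in it and one saturated ring carbon, C6, which bears no hydrogen. Walk round the ring from C6 and you pass C3, C7, C2 and C4, and the next atom is C6 again. The double bonds as drawn are C7-C3 and C4-C2. C3, C7 and C2 each bear one hydrogen, and C4 bears the aryl ring, with its chlorine para to the bond that joins it to C4. C6 is a stereocentre, drawn with a defined configuration.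

Does any atom enter or leave? None does: the two sides are isomers, and you can count every atom across.

Which bonds change? C8-C6 breaks and C8-C4 forms, and C8 keeps its oxygen and its hydrogen. The other four changes lie in the ring. C7-C3 drops to a single bond, and C4-C2 drops to a single bond. C6-C3 rises to a double bond, and C2-C7 rises to a double bond.

And what is new in the product? C4 is now the saturated ring carbon and a stereocentre, bearing both the formyl group and the aryl ring, while C6 bears its methyl group and stands in a ring double bond.

Counted from the reactant at its lowest located minimum: electronic energies, gas phase, geometries from B3LYP-D3(BJ)/def2-SVP throughout. The barrier of this step: 16.8 kcal/mol at B3LYP/def2-SVP; 17.0 kcal/mol at B3LYP-D3(BJ)/def2-SVP; the move, +0.2 kcal/mol. Among the 60 steps of its class computed alike the median move is +0.3 kcal/mol; between -0.4 kcal/mol and +1.2 kcal/mol lie eight of ten: this step lies inside that span. The class's median move, +0.3 kcal/mol, is small: what counts on a next step of this class computed alike is the allowance: the barrier at B3LYP/def2-SVP with the median added came within 0.9 kcal/mol of the barrier at B3LYP-D3(BJ)/def2-SVP in eight of ten or more of these steps. For this step too the sum came within the allowance: 17.1 kcal/mol, 0.1 kcal/mol from its barrier at B3LYP-D3(BJ)/def2-SVP.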